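`COc1ccc([C:8]2=[CH:1][C@@H:10]3[CH:7]=[CH:5][C@H:6]2[C:2](=O)[O:4]3)cc1>>O=[C:2]=[O:4].COc1ccc(-[c:8]2[cH:6][cH:5][cH:7][cH:10][cH:1]2)cc1`

`O=[C:2]1[C@H:6]2[CH:5]=[CH:7][C@@H:10]([O:4]1)[CH:1]=[CH:8]2>>O=[C:2]=[O:4].[cH:6]1[cH:5][cH:7][cH:10][cH:1][cH:8]1`

One class holds both reactions shown: taken from left to right as drawn, either one is a retro-Diels-Alder loss of carbon dioxide from the bicyclic adduct of a 2-pyrone and an alkyne.

Single change between the two left-hand sides: C8 carries the 4-methoxyphenyl group in the 4-methoxyphenyl member and a hydrogen atom in the hydrogen member. The rest of these notes covers both members at once unless I name one.

Left-hand side: one bicyclic molecule. C6 and C10 are the bridgeheads, joined by three bridges: C5 and C7; C8 and C1; and the carbonyl carbon C2 with the ring oxygen O4.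

Bonds: C6-C2 breaks and C10-O4 breaks. O4-C2 rises to a double bond, in the carbon dioxide on the right. No pair of atoms unbonded on the left is bonded on the right. The carbon ring through C6, C5, C7, C10, C1 and C8 has its double bonds at C5-C7 and C8-C1 on the left and is a benzene ring on the right, where C6-C5, C6-C8, C7-C10 and C10-C1 gain double-bond character.

Right-hand side: the 4-methoxyphenyl member gives carbon dioxide and that benzene ring with the 4-methoxyphenyl group on C8; the hydrogen member gives carbon dioxide and benzene itself.

Where the group sits: on the left, on C8, a carbon of the C8-C1 double bond and the direct neighbour of C6, where C6-C2 breaks. C1 stands between C8 and C10. On the right, on C8 again, a benzene ring carbon between C6 and C1.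

The level B3LYP-D3(BJ)/def2-SVP and electronic energy are common to the four reaction energies; lower means further towards the negative; at 1.0 kcal/mol or less apart, two reaction energies are too close to call; the four numbers rest on the structures optimised in the gas phase; for both members the reaction energy is taken between the separate, relaxed molecules of the two sides, right-hand side less left-hand side.

For the reaction energy in the gas phase the calculation returns -46.9 kcal/mol for the 4-methoxyphenyl member and -50.0 kcal/mol for the hydrogen member: the hydrogen member is lower in reaction energy by 3.1 kcal/mol.

Taken in a conductor-like polarizable continuum model of acetonitrile, the reaction energy is -43.8 kcal/mol in the 4-methoxyphenyl member's case and -46.5 kcal/mol in the hydrogen member's; the two differ by 2.7 kcal/mol, with the hydrogen member the lower.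

The hydrogen member's reaction energy less the 4-methoxyphenyl member's equals the energy of an exchange on paper, in which the hydrogen member's reaction runs forwards and the 4-methoxyphenyl member's backwards.

Between the gas phase and the conductor-like model of acetonitrile the shifts in reaction energy are +3.1 kcal/mol for the 4-methoxyphenyl member, +3.5 kcal/mol for the hydrogen member; the difference between the two changes by 0.4 kcal/mol, from -3.1 kcal/mol to -2.7 kcal/mol.

Within the class (326 counted pairs from 245 reactions), signs aside, the median is 3.1 kcal/mol for a reaction energy's shift and 0.3 kcal/mol for a difference's change, and 0.5 kcal/mol bounds the change in eight pairs out of ten; ranking is possible in the gas phase for 247 pairs: in the conductor-like model of acetonitrile the ranking comes out the same in 234, opposite in none, too close to call in 13; this pair was itself counted.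

On a further pair from this class, the difference in the conductor-like model of acetonitrile can be put equal to the one in the gas phase, a rule that is off by 0.5 kcal/mol or less eight times out of ten; the lower member stays the lower in 234 of 247 pairs that can be ranked; one reaction energy alone shifts by 3.1 kcal/mol in the median, at least double the 0.3 kcal/mol of a difference; the 0.5 kcal/mol reflects how the differences scatter, not how accurate the continuum model is.

Held against that rule, this pair's difference changes by 0.4 kcal/mol, within the rule's 0.5 kcal/mol; the hydrogen member stays the lower member, in the gas phase and in the conductor-like model of acetonitrile.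

How often such an estimate holds was counted on some computed cases of the class; for further cases it may hold less often.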